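`CO[c:2]1[cH:5][cH:1][cH:3]c(=O)[o:7]1.C[C:10]#[CH:6]`

We have two bonds to make, C3-C10 and C2-C6, and we write them out on the board in the methoxy reaction `CO[c:2]1[cH:5][cH:1][cH:3]c(=O)[o:7]1.C[C:10]#[CH:6]>>CO[C@:2]12[CH:5]=[CH:1][C@H:3](C(=O)[O:7]1)[C:10](C)=[CH:6]2`. Nothing on the drawing is marked as breaking outright, yet the ring has to rearrange around the two new bonds: C10-C6 drops from a triple to a double bond, C1-C5 rises to a double bond, and C3-C1 and C5-C2 each drop to a single bond. The ring atoms C2 and C3 stand opposite each other, and the two carbons of the triple bond, C6 and C10, join them, so a two-carbon bridge closes across the ring.

Now the one change. Beside this we draw `O=c1[cH:3][cH:1][cH:5][c:2](C(F)(F)F)o1`, where a trifluoromethyl group takes the place of the methoxy group on C2, and the partner `[CH:6]#[C:10]C` stays as it is. The varied group sits directly on C2, an atom that gains a bond. What does this swap do to the height of the barrier? What happens at C2-C6, the bond made at the atom that carries the group, and what happens at C3-C10, the bond made at the opposite ring atom? And what charges do the reacting atoms carry?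

For the energies, unless the sentence names something else, read every energy as electronic energy at ωB97M-V/def2-TZVP on geometries from B3LYP-D3(BJ)/def2-SVP in the gas phase and every barrier as measured from the separated molecules. In the calculation, from the trifluoromethyl member to the methoxy member the barrier in electronic energy above the separated molecules at ωB97M-V/def2-TZVP//B3LYP-D3(BJ)/def2-SVP in the gas phase goes up by 2.5 kcal/mol, from 22.1 kcal/mol to 24.6 kcal/mol.

Now we look at the two saddle points, and to talk about them we fix our terms: charges are IAO charges and bond orders are Wiberg bond orders in the IAO basis, at B3LYP-D3(BJ)/def2-SVP. As for their position on the path, the transition state is early in both members.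

The group stands on C2. We begin with C2-C6, the bond made at that atom. At the saddle points, the two members are about the same in the C2-C6 distance and the charge on C10, all at the transition state. Then C3-C10: how long is it in each member? C3-C10 at the transition state of the methoxy member, 2.27 Å, is shorter than that bond at the transition state of the trifluoromethyl member, 2.37 Å. And how do the two forming bonds stand within each member? C3-C10 at the transition state of the trifluoromethyl member, 2.37 Å, is longer than C2-C6, 2.11 Å, and C2-C6 at the transition state of the methoxy member, 2.11 Å, is shorter than C3-C10, 2.27 Å.

Next come the charges, beginning at the carbon that bears the group. There the calculation finds that the charge on C2 at the transition state of the trifluoromethyl member, 0.18 e, is more negative than that at the transition state of the methoxy member, 0.43 e. Across the ring, at the other reacting carbon, the charge on C3 at the transition state of the trifluoromethyl member, -0.19 e, is more positive than that at the transition state of the methoxy member, -0.22 e.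

Where does each reaction end? The reaction energy in electronic energy between the separate, relaxed molecules of the two sides at ωB97M-V/def2-TZVP//B3LYP-D3(BJ)/def2-SVP in the gas phase for the trifluoromethyl member, -41.4 kcal/mol, is lower than that for the methoxy member, -34.4 kcal/mol. The geometries carry barriers of their own as well, and we write those on the board beside the first pair: the barrier in electronic energy above the separated molecules at B3LYP-D3(BJ)/def2-SVP in the gas phase for the trifluoromethyl member, 18.1 kcal/mol, is lower than that for the methoxy member, 21.4 kcal/mol.

One reacting atom remains, C6, the end of the triple bond that bonds to C2. The charge on C6 at the transition state of the methoxy member, -0.27 e, is more negative than that at the transition state of the trifluoromethyl member, -0.22 e. Does the charge on C6 go along with the barrier in this pair? In this pair the lower barrier in electronic energy above the separated molecules at ωB97M-V/def2-TZVP//B3LYP-D3(BJ)/def2-SVP in the gas phase goes with the less negative charge on C6 at the transition state.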